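I start with what is drawn. The 3,5-difluorophenyl member reacts as `C[C:6](CO)=[CH2:5].Fc1cc(F)cc([C:8](=[O:10])[O:9][OH:2])c1>>C[C@:6]1(CO)[CH2:5][O:2]1.Fc1cc(F)cc([C:8]([OH:10])=[O:9])c1`. The alkene is `C[C:6](CO)=[CH2:5]`. C5 and C6 are its two ends, and C6 carries a methyl group and a hydroxymethyl group. The oxidant is the peroxy acid `Fc1cc(F)cc([C:8](=[O:10])[O:9][OH:2])c1`. O2 carries H2 and is bonded to O9. O9 is bonded to C8, and C8 carries the carbonyl oxygen O10. The other member has `CC(C)[C:8](=[O:10])[O:9][OH:2]` in its place, with the alkene unchanged.

One thing differs: the group on C8, a 3,5-difluorophenyl ring in one member and an isopropyl group in the other. I place that group. C8 neither gains nor loses a bond, but its two oxygens do. So the change sits right next to the reacting atoms O9 and O10.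

Now I read off the bonds. C5-O2 and C6-O2 form. O2-O9 and O2-H2 break. H2-O10 forms. O9-C8 rises to a double bond, and C8-O10 and C5-C6 each drop to a single bond. The products are the epoxide `C[C@]1(CO)CO1` and an acid, here `O=C(O)c1cc(F)cc(F)c1`.

What would the change do? The forecaster reasoned that a group pulling density from C8 would make O2 a better electrophile toward the alkene. The forecaster thought that such a group would also stabilise carboxylate-like character on O9 and O10. It reasoned that two meta fluorines would pull strongly, and that the isopropyl group would donate. The forecaster expected the 3,5-difluorophenyl member to have the lower barrier. It guessed a size for the gap as well.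

Unless something else is named, an energy here is an electronic energy at ωB97M-V/def2-TZVP on geometries from B3LYP-D3(BJ)/def2-SVP in the gas phase and a barrier is counted from the separated molecules. The blind forecast that the 3,5-difluorophenyl member would have the lower barrier holds: the barrier in electronic energy above the separated molecules at ωB97M-V/def2-TZVP//B3LYP-D3(BJ)/def2-SVP in the gas phase for the 3,5-difluorophenyl member, 17.5 kcal/mol, is lower than that for the isopropyl member, 20.1 kcal/mol. As for the size, the blind forecast of 2.5 kcal/mol for the gap by which the 3,5-difluorophenyl member would lie below the other, both barriers taken in electronic energy above the separated molecules at ωB97M-V/def2-TZVP//B3LYP-D3(BJ)/def2-SVP in the gas phase, came out 0.1 kcal/mol too small, which counts as a hit. Now the barriers, member against member: the barrier in electronic energy above the separated molecules at ωB97M-V/def2-TZVP//B3LYP-D3(BJ)/def2-SVP in the gas phase of the isopropyl member lies 2.6 kcal/mol above that of the 3,5-difluorophenyl member.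

I turn to the transition states. By bond order is meant the Wiberg bond order in the IAO basis, by charge the IAO charge, at B3LYP-D3(BJ)/def2-SVP. Where does each stand on the path? The transition state is early in both members.

I go through the bonds one at a time. O9 is bonded to C8, the seat of the change. I ask about O2-O9 now. At the transition state of the 3,5-difluorophenyl member, O2-O9 is further along than O2-H2, and O2-O9 is further along than O2-H2 at the transition state of the isopropyl member. I set it beside the bond to O10. At the transition state of the 3,5-difluorophenyl member, H2-O10 is less advanced than O2-O9, and at the transition state of the isopropyl member, H2-O10 is less advanced than O2-O9. Then the alkene's substituted end. O2-O9 is further along than C6-O2 at the transition state of the 3,5-difluorophenyl member, and at the transition state of the isopropyl member, O2-O9 is further along than C6-O2.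

Next comes the methylene end, C5. I compare C5-O2 with the bond that O10 makes. At the transition state of the 3,5-difluorophenyl member, C5-O2 is further along than H2-O10, and at the transition state of the isopropyl member, H2-O10 is less advanced than C5-O2. The hydrogen's old bond is O2-H2. At the transition state of the 3,5-difluorophenyl member, O2-H2 is less advanced than C5-O2, and C5-O2 is further along than O2-H2 at the transition state of the isopropyl member.

Now I lay the two members side by side. The two members are about the same in the share of its change in bond order that C5-O2 has made, the share of its change in bond order that C6-O2 has made, the share of its change in bond order that H2-O10 has made, the share of its change in bond order that O2-H2 has made, the share of its change in bond order that O2-O9 has made, the charge on C5, the charge on C6, the charge on O2, the charge on H2, the charge on O9 and the charge on O10, all at the transition state.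

I look at where the step ends. The reaction energy in electronic energy between the separate, relaxed molecules of the two sides at ωB97M-V/def2-TZVP//B3LYP-D3(BJ)/def2-SVP in the gas phase for the 3,5-difluorophenyl member, -54.7 kcal/mol, is lower than that for the isopropyl member, -53.0 kcal/mol.

One pair of barriers remains. The barrier in electronic energy above the separated molecules at B3LYP-D3(BJ)/def2-SVP in the gas phase for the 3,5-difluorophenyl member, 5.0 kcal/mol, is lower than that for the isopropyl member, 6.6 kcal/mol.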